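In `C[C:2]1=[C:5](c2cccc(F)c2)[C@@H:9]2CC[C@H:8]1[C:3]2=[O:1]>>C[C:2]1=[CH:8]CC[CH:9]=[C:5]1c1cccc(F)c1.[C-:3]#[O+:1]`, two bonds have to break, C9-C3 and C8-C3, and no bond is drawn between atoms that start apart. The reactant is a ketone whose carbonyl carbon C3, doubly bonded to O1, is held between the ring carbons C8 and C9, each of which carries one hydrogen. These two carbons are linked by two further routes. One is a chain of two methylene groups. The other runs through C2 and C5, which share a carbon-carbon double bond. C2 stands next to C8 and bears a methyl group; C5 stands next to C9 and bears a phenyl ring with a fluorine at its meta position. With C3 gone, C9-C5 rises to a double bond and C2-C8 rises to a double bond, while C5-C2 drops to a single bond. C8 and C9 now each bear one hydrogen and two carbon neighbours. C3, bound to O1 alone, leaves as carbon monoxide, in which C3-O1 rises to a triple bond. The ring of the organic product has six carbon atoms and two carbon-carbon double bonds. As drawn, this reaction is a cheletropic loss of carbon monoxide from a cyclic ketone to a diene; a card (a summary in numbers, counted over reactions of one class) of that class is counted over 53 such reactions that we have computed ourselves; these reactions all start from a norborn-2-en-7-one with hydrogen or a methoxy, methoxycarbonyl, methyl, phenyl or trifluoromethyl group on a double-bond carbon of the ring; in all they have 14 to 20 non-hydrogen atoms. From member to member of the card the group on the other double-bond carbon changes. Electronic energies throughout, at ωB97M-V/def2-TZVP//B3LYP-D3(BJ)/def2-SVP in the gas phase; barriers are measured from the minimum at the reactant end of the path. The card's barriers have a median of 37.9 kcal/mol; eight of ten lie between 36.0 kcal/mol and 39.9 kcal/mol. With each member left out in turn, the median of the others misses its barrier by 1.2 kcal/mol on the mean and comes within two kcal/mol for 81% of them. For this reaction the estimate, the median of the other members, is 37.9 kcal/mol. For this reaction the calculation gives a barrier of 39.2 kcal/mol. Held against the range that eight in ten of the card's barriers fill, this barrier lies inside it. 1.3 kcal/mol too low: so the estimate came out, a miss about as large as the card's mean error of 1.2 kcal/mol. Of the two breaking bonds the card counts, in each reaction, the shorter and the longer; at the saddle point, the shorter breaking bond (C9-C3 here) spans 2.03 Å to 2.10 Å over the card's middle eight tenths, is estimated at 2.07 Å and calculated at 2.04 Å; the longer breaking bond (C8-C3 here) spans 2.11 Å to 2.23 Å over the card's middle eight tenths, is estimated at 2.14 Å and calculated at 2.16 Å.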